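The forecaster thought of an addition of dihydrogen across a three-atom dipole on seeing the structures. Partner A is `N/[CH:7]=[NH+:1]\[C-:3](N)O`, which bears N1, C3 and C7, and partner B is `[H][H]`, which bears Ha and Hb. In partner A, C3 bears an amino group, a hydroxy group and a formal negative charge. N1 bears the formal positive charge and is double-bonded to C7, which bears an amino group. In the drawn product C3-Ha and C7-Hb are new bonds, Ha-Hb is lost, and C7-N1 drops to a single bond.

The forecaster reasoned that C3 would pull Ha across as a proton and that C7 would accept Hb as a hydride. The amino and hydroxy groups on C3 should soften it as a base, and the amino group on C7 should blunt its hydride affinity. Both effects should make the dipole less reactive. The forecaster reasoned that the change to a neutral saturated product would be strongly exothermic and that this would drive the barrier down. The forecaster inferred a figure for the barrier above the complex from this balance. For the saddle point the forecaster pictured the dihydrogen unit stretched and weakened but unbroken, with long new bonds. The forecaster reasoned that C3 was the more basic end of the dipole and that this would settle how close Ha would come. The forecaster expected partly developed bonds and a charge still held on the dipole, and it reasoned that the transition state would be central.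

In the calculation, the path runs in one stage. For the energies, barriers are counted from the complex of the two partners; unless something else is named they are given in electronic energy, in the gas phase, at ωB97M-V/def2-TZVP//B3LYP-D3(BJ)/def2-SVP. A first figure for the climb is a 3.9 kcal/mol barrier in electronic energy above the separated molecules at B3LYP-D3(BJ)/def2-SVP in the gas phase. The height that serves as reference is a 9.0 kcal/mol barrier in electronic energy above the complex of the two partners at ωB97M-V/def2-TZVP//B3LYP-D3(BJ)/def2-SVP in the gas phase. The blind forecast of 22.0 kcal/mol for the barrier in electronic energy above the complex of the two partners at ωB97M-V/def2-TZVP//B3LYP-D3(BJ)/def2-SVP in the gas phase was 13.0 kcal/mol too high. The step as a whole comes with a reaction energy in electronic energy between the minima at the two ends of the path at ωB97M-V/def2-TZVP//B3LYP-D3(BJ)/def2-SVP in the gas phase that comes to -69.3 kcal/mol. Bringing the partners into their saddle-point shapes has a price: the electronic distortion energy of partner A at B3LYP-D3(BJ)/def2-SVP in the gas phase, 14.0 kcal/mol, is larger than that of partner B, 7.4 kcal/mol. Against this stands an electronic interaction energy of -17.6 kcal/mol between the two distorted partners at the transition state at B3LYP-D3(BJ)/def2-SVP in the gas phase.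

The geometry comes next. The product end of the path has C3-Ha at 1.11 Å at the product end of the path, and the optimised structure of the saddle point has C3-Ha at 1.64 Å at the transition state. The forecast of 1.45 Å for C3-Ha was 0.19 Å too short. The dihydrogen unit appears with Ha-Hb at 0.77 Å at the reactant end of the path, and then with Ha-Hb at 0.92 Å at the transition state. The forecast of 1.00 Å for Ha-Hb was 0.08 Å too long, which counts as a hit. The other forming bond appears with C7-Hb at 1.98 Å. C3-Ha at the transition state, 1.64 Å, is shorter than C7-Hb, 1.98 Å.

Electron counts and bond orders give a second view of the same structure. The bond orders are of Wiberg's kind, in the IAO basis and the charges are IAO charges, at B3LYP-D3(BJ)/def2-SVP. Partner A has given up 0.14 e of charge at the transition state, and partner B has taken up 0.14 e of charge at the transition state. Partner A shows 0.05 e on C3 at the reactant end of the path and 0.18 e on C3 at the transition state. Partner B shows -0.06 e on Hb at the reactant end of the path and -0.16 e on Hb at the transition state. The three bonds that form and break appear as C3-Ha with a bond order of 0.32, C7-Hb with a bond order of 0.22 and Ha-Hb with a bond order of 0.63. The link between the carbon and the nitrogen stands as C7-N1 with a bond order of 1.31. C3-Ha has covered 32% of the way to its product bond order, and Ha-Hb has covered 34% of the way to its product bond order. C7-Hb has covered 23% of the way to its product bond order. The three forming and breaking bonds have made 29% of their change in bond order on average, and the structure has a synchronicity of 0.88 at the transition state. The blind forecast that the transition state would be central does not hold: the transition state is early.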